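Start with the groups on the reacting atoms, as you see them in the drawing: `COC(=O)c1ccc([C@:2]2(C)[CH2:6][C:9](=O)[O:5]2)cc1>>COC(=O)c1ccc([C:2](C)=[CH2:6])cc1.O=[C:9]=[O:5]`. The step drawn here, read from left to right, is a loss of carbon dioxide from a beta-lactone ([2+2] cycloreversion to an alkene).

On the left stands one molecule, the beta-lactone `COC(=O)c1ccc([C@:2]2(C)[CH2:6][C:9](=O)[O:5]2)cc1`, whose four-membered ring is made of C2, C6, C9 and O5. What sits on those ring atoms? C2 carries a methyl group and a benzene ring, and that benzene ring has a methyl ester group para to C2. As drawn, C2 is also a stereocentre. C6 is a methylene carbon with two hydrogens. C9 is the carbonyl carbon of the lactone, and O5 is the ring oxygen that joins it to C2.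

On the right stand two molecules. One is the alkene `[CH2:6]=[C:2](C)c1ccc(C(=O)OC)cc1`, a methyl benzoate with an isopropenyl group para to the ester. The other is carbon dioxide, `O=[C:9]=[O:5]`. Which bonds are gone? C6-C9 breaks, and C2-O5 breaks. Which are new? C2-C6 rises to a double bond, and O5-C9 rises to a double bond. What has become of the reacting atoms? C2 and C6 are the two alkene carbons, and C2 is a stereocentre no longer. C9 is the central carbon of carbon dioxide, and O5 is one of its two oxygens.

Each reaction energy is the difference between the separate, relaxed molecules of the two sides: what the product side has, less what the reactant side has; in this class one molecule becomes two; the level is B3LYP-D3(BJ)/def2-SVP in the gas phase, for geometries and harmonic frequencies too. For this step the calculation gives a reaction energy of -8.7 kcal/mol in electronic energy and of -11.1 kcal/mol with zero-point energy: its correction is -2.4 kcal/mol. Zero-point energy is what vibrations hold even at absolute zero; where one molecule splits, some of its vibrations turn into translation and rotation of the two parts, which takes from the product side's zero-point energy. Taking every class together, over 8,144 computed steps in which one molecule becomes two, none larger than 24 non-hydrogen atoms, the corrections centre on a median of -3.8 kcal/mol, with four in five between -5.0 kcal/mol and -2.4 kcal/mol; where no class is known, take 3.8 kcal/mol off the electronic reaction energy and keep a margin of 1.4 kcal/mol. For the 172 steps counted in this class alone the correction has a median of -2.6 kcal/mol and spans -3.2 kcal/mol to -2.3 kcal/mol in four cases of five; this step lies inside that range. On a further step of the class the estimate of the reaction energy with zero-point energy is its electronic reaction energy less 2.6 kcal/mol, give or take 0.6 kcal/mol, as far as that range reaches from the median; the margins told here describe the correction's spread, not the reaction energy's accuracy. The coarser rule, worked on this step, gives -12.5 kcal/mol where the calculation has -11.1 kcal/mol: 1.4 kcal/mol apart, inside the coarser rule's margin of 1.4 kcal/mol. With the class known, -8.7 kcal/mol less 2.6 kcal/mol comes to -11.3 kcal/mol, which leaves 0.2 kcal/mol to the computed -11.1 kcal/mol, inside the class's margin of 0.6 kcal/mol; of the two the class's rule lands nearer.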